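I start with what the forecaster saw: the structures, the bonds that change, the level, the medium and the question. It saw no number of the calculation. It saw no energy, no length and no bond order. So I read the drawing as it did.

Here is the step: `COC(=O)C[NH2+:4][BH3-:7].CC(C)(Cl)[CH:5]=[O:9]>>COC(=O)C[NH:4][BH2:7].CC(C)(Cl)[CH2:5][OH:9]`.

The step drawn here, read from left to right, is a transfer of two hydrogens from an amine borane to a carbonyl group.

Partner A is `[BH3-:7][NH2+:4]CC(=O)OC`, which bears H4, N4, H7 and B7, and partner B is `CC(C)(Cl)[CH:5]=[O:9]`, which bears C5 and O9.

I go through partner A atom by atom. N4 bears H4 and is bonded to B7, which bears H7. As drawn, N4 carries a plus charge and B7 a minus charge. N4 also bears a methylene, and that methylene carries the ester group. Now partner B. C5 is double-bonded to O9. The carbon next to C5 carries a chlorine and two methyl groups.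

What must change? Two bonds form: H4-O9 and H7-C5. Two bonds break: H4-N4 and B7-H7. C5-O9 drops to a single bond. That is all I can read off the drawing, so I commit to it and move on.

Now the forecaster's reasoning. The forecaster reasoned that the partners would match well in polarity. It expected the chlorine to pull density from the carbonyl and make C5 more electrophilic. The forecaster thought the ester would make H4-N4 more acidic, and it thought the same ester would make H7 less willing to leave boron. It concluded that these effects would partly cancel in the barrier. The forecaster argued that O9 would become strongly basic only once C5 had begun to accept H7. It therefore expected H7-C5 to be fairly advanced at the transition state, and it expected H4-O9 to be longer. It concluded that the transition state would sit in the middle of the path.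

I leave the forecast there and turn to the calculation. The saddle point has a single imaginary frequency of 575i cm-1. The path runs in one stage. I look inside that mode for a moment. Of the stretching of the four forming and breaking bonds in the imaginary mode, H7-C5 makes up 52%.

I take the forming bonds one at a time, and I begin with the carbon. The optimised structure has H7-C5 measuring 1.41 Å at the transition state. The forecast of 1.40 Å for H7-C5 turned out 0.01 Å too short, which counts as a hit.

The oxygen is my next stop. Here the computed geometry has H4-O9 measuring 1.44 Å. The forecast of 1.50 Å for H4-O9 turned out 0.06 Å too long, which counts as a hit.

Now the bonds that break. They start with H4-N4 measuring 1.03 Å at the reactant end of the path and B7-H7 measuring 1.23 Å. The transition state then has H4-N4 measuring 1.11 Å at the transition state and B7-H7 measuring 1.35 Å.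

Lengths alone leave me short, so I need one convention: the bond orders are of Wiberg's kind, in the IAO basis and the charges are IAO charges, at B3LYP-D3(BJ)/def2-SVP. For the bonds between the heavy atoms, the transition state has a C5-O9 bond order of 1.41 at the transition state and a B7-N4 bond order of 0.88.

How far has each hydrogen's bond come? On the forming side, H7-C5 has made 42% of its change in bond order, and H4-O9 has made 24% of its change in bond order. On the breaking side, B7-H7 has made 45% of its change in bond order, and H4-N4 has made 24% of its change in bond order. The four forming and breaking bonds have made 34% of their change in bond order on average. The blind forecast that the transition state would be central does not hold: the saddle point is early.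

I still owe the frontier orbitals. Partner A has the HOMO of partner A at -7.4 eV at B3LYP-D3(BJ)/def2-SVP and the LUMO of partner A at -0.6 eV at B3LYP-D3(BJ)/def2-SVP. Partner B has the HOMO of partner B at -7.3 eV at B3LYP-D3(BJ)/def2-SVP and the LUMO of partner B at -1.3 eV at B3LYP-D3(BJ)/def2-SVP. The gap from the HOMO of partner B to the LUMO of partner A at B3LYP-D3(BJ)/def2-SVP, 6.7 eV, is larger than the gap from the HOMO of partner A to the LUMO of partner B at B3LYP-D3(BJ)/def2-SVP, 6.1 eV.

Energies are the last question. The setting, unless another is named: electronic energy, ωB97M-V/def2-TZVP//B3LYP-D3(BJ)/def2-SVP, the gas phase, with a barrier measured from the complex of the two partners.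

I price the two partners one at a time. Partner A needs 15.6 kcal/mol of electronic energy to distort partner A into its transition-state shape at B3LYP-D3(BJ)/def2-SVP in the gas phase. Partner B needs 13.7 kcal/mol of electronic energy to distort partner B into its transition-state shape at B3LYP-D3(BJ)/def2-SVP in the gas phase. Against these costs stands an electronic interaction energy of -32.2 kcal/mol between the two distorted partners at the transition state at B3LYP-D3(BJ)/def2-SVP in the gas phase.

Over the whole step I get a reaction energy that comes to -21.4 kcal/mol between the minima at the two ends of the path, in electronic energy at ωB97M-V/def2-TZVP//B3LYP-D3(BJ)/def2-SVP in the gas phase.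

One number remains. The climb comes out as an 11.5 kcal/mol barrier above the complex of the two partners, in electronic energy at ωB97M-V/def2-TZVP//B3LYP-D3(BJ)/def2-SVP in the gas phase. The blind forecast of 16.0 kcal/mol for the barrier in electronic energy above the complex of the two partners at ωB97M-V/def2-TZVP//B3LYP-D3(BJ)/def2-SVP in the gas phase turned out 4.5 kcal/mol too high.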